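What is drawn can be checked, so start there. The ring of `O=C[c:4]1nc[cH:2][n:3][n:7]1` has six atoms, three of them nitrogen. On that ring, C4 carries the formyl group and is bonded to N7, while C2 carries a hydrogen and is bonded to N3. N3 and N7 are neighbours. The other molecule, `[CH:1]#[C:6]C(C)(C)c1ncco1`, has a triple bond between C6 and C1. C6 carries a carbon with two methyl groups and a five-membered ring of carbon, nitrogen and oxygen atoms, and C1 carries a hydrogen.

The whole step as drawn is `O=C[c:4]1nc[cH:2][n:3][n:7]1.CC(C)(c1ncco1)[C:6]#[CH:1]>>CC(C)(c1ncco1)[c:6]1[c:4](C=O)nc[cH:2][cH:1]1.[N:3]#[N:7]`. Two bonds form, C4-C6 and C2-C1. Two break, C4-N7 and N3-C2. N3 and N7 stay joined and leave as dinitrogen, and the formyl group stays on C4 in the new ring of `CC(C)(c1ncco1)c1cccnc1C=O`. As drawn, from left to right, this step is a Diels-Alder reaction of a triazine or pyridazine with an alkyne in which dinitrogen leaves in the same kinetic step. From the saddle point the path followed at this level leads down to the aromatic ring and dinitrogen and passes the bicyclic adduct's geometry without stopping at a minimum.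

Heights have to come from the calculation. For what comes, energies are given in electronic energy at B3LYP-D3(BJ)/def2-SVP in the gas phase and a barrier is counted from the complex of the two partners, unless something else is named. As for the bonds, bond orders are Wiberg bond orders in the IAO basis.

Where does the transition state lie? The transition state is reached at 15% of the stretch of the path in which the bonds change. How high does it stand? The step carries a barrier that comes to 26.5 kcal/mol above the complex of the two partners, in electronic energy at B3LYP-D3(BJ)/def2-SVP in the gas phase. Beside it stands a barrier that comes to 29.4 kcal/mol above the complex of the two partners, in electronic energy at ωB97M-V/def2-TZVP//B3LYP-D3(BJ)/def2-SVP in the gas phase. How far have the bond changes come at that saddle point? Judged by how far the bond changes have come at the transition state, 20% on average (under 40% early, over 60% late), the transition state is early; the per cent of the stretch says where it lies on the way, which is another measure. Which stands further on there, C2-C1 or C4-N7? At the transition state, C2-C1 is further along than C4-N7. And the two bonds that break, N3-C2 against C4-N7? At the transition state, N3-C2 and C4-N7 are about equally far along.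

How do C2-C1 and C4-C6 stand further down the path? At 26% of the stretch of the path in which the bonds change, the electronic energy at B3LYP-D3(BJ)/def2-SVP in the gas phase is 18.5 kcal/mol above the complex of the two partners, with C4-C6 at 2.24 Å (bond order 0.49), C2-C1 at 1.74 Å (0.76), C4-N7 at 1.42 Å (1.11), N3-C2 at 1.45 Å (1.04).

Do the bonds change all at once, or in sequence? Along the path C2-C1 changes before C4-N7. Does the same hold for C4-C6 and N3-C2? Along the path C4-C6 changes before N3-C2. What of C4-N7 and N3-C2 between themselves? Along the path N3-C2 and C4-N7 change together. The path runs in two stages through a single transition state, with no minimum between them.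

Where on the path do the two breaking bonds reach their midpoints? C4-N7 is half changed at 70% of the stretch of the path in which the bonds change, and N3-C2 is half changed at 69% of that stretch.

What remains of C4-N7 and N3-C2 further on, with N3 and N7 still held to the ring? At 74% of the stretch of the path in which the bonds change, the electronic energy at B3LYP-D3(BJ)/def2-SVP in the gas phase is 24.2 kcal/mol below the complex of the two partners, with C4-C6 at 1.49 Å (bond order 1.07), C2-C1 at 1.46 Å (1.13), C4-N7 at 1.77 Å (0.59), N3-C2 at 1.78 Å (0.58). The path goes on beyond the point at 74% of that stretch: the energy there is still 72.9 kcal/mol above the minimum at the product end of the path. The step has a -97.1 kcal/mol reaction energy between the minima at the two ends of the path, in electronic energy at B3LYP-D3(BJ)/def2-SVP in the gas phase.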